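`CC(=O)[N-:7]/[N+:8](C)=[N:5]/C.c1coc([C:6]#[CH:4])n1`

An acetyl group sits on N7, a methyl group on N8 and another on N5 in the azimine, and an oxazole ring sits on C6 in the alkyne: `CC(=O)[N-:7]/[N+:8](C)=[N:5]/C.c1coc([C:6]#[CH:4])n1>>CC(=O)[N:7]1[N:8](C)[N:5](C)[C:6](c2ncco2)=[CH:4]1`

As drawn, from left to right, this step is a 1,3-dipolar cycloaddition of an azimine to an alkyne.

The azimine `C/[N:5]=[N+:8](\C)[N-:7]C(C)=O` is an open chain of three nitrogens, N7, N8 and N5. N7 is the end that carries the acetyl group: this nitrogen is bonded to the carbonyl carbon and bears the formal negative charge. N8, the middle atom of the chain, bears a methyl group and the formal positive charge. N5, the other end, bears a methyl group of its own. N7-N8 is drawn as a single bond and N5-N8 as a double bond.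

The alkyne `[CH:4]#[C:6]c1ncco1` has a terminal triple bond. C4 carries a hydrogen and C6 carries the oxazole, attached through the ring carbon that stands between the ring oxygen and the ring nitrogen. Each alkyne carbon therefore has one substituent, and the two substituents are of very different kinds: a hydrogen on C4, a five-membered ring on C6.

Two bonds form. N5-C6 joins the methyl-bearing end of the chain to the carbon with the oxazole, and N7-C4 joins the acetyl-bearing end to the carbon with the hydrogen. N5-N8 drops to a single bond. C6-C4, triple as drawn in the alkyne, stands as a double bond in the product.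

The product `CC(=O)[N:7]1[CH:4]=[C:6](c2ncco2)[N:5](C)[N:8]1C` carries no formal charge and holds a new five-membered ring of N7, N8, N5, C6 and C4, in which N7 bears the acetyl group, C6 the oxazole and C4 its hydrogen.

Barriers from the separated molecules, in electronic energy, in the gas phase, on geometries optimised at B3LYP-D3(BJ)/def2-SVP.

This step's barrier reads 10.8 kcal/mol at B3LYP/def2-SVP and 2.5 kcal/mol at B3LYP-D3(BJ)/def2-SVP, a move by -8.3 kcal/mol.

Of its class 255 steps are computed alike: for them that move has a median of -8.8 kcal/mol, and eight of ten lie between -10.2 kcal/mol and -7.4 kcal/mol: this step lies inside that span.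

In eight of ten or more of these steps the class's median, added to the barrier at B3LYP/def2-SVP, gave the barrier at B3LYP-D3(BJ)/def2-SVP to within 1.4 kcal/mol: on a next step of the class computed alike allow for that much.

For this step the sum is 2.0 kcal/mol and the barrier at B3LYP-D3(BJ)/def2-SVP 2.5 kcal/mol: 0.5 kcal/mol apart, within the allowance. On the same geometries the more reliable ωB97M-V/def2-TZVP gives this step a barrier of 10.4 kcal/mol.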